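Start with what the drawing itself allows: `CC(C)(C)[NH2+:9][BH3-:7].C[N:2]=[CH2:6]>>CC(C)(C)[NH:9][BH2:7].C[NH:2][CH3:6]`. On the left, N9 carries a tert-butyl group, two hydrogens and B7, and H9 is one of those two hydrogens. B7 carries three hydrogens, and H7 is one of them. N9 bears a formal positive charge and B7 a formal negative one. In the partner, N2 carries a methyl group and stands in a double bond to C6, a methylene end. On the right, the former H9 sits on N2 and the former H7 sits on C6, while N9 keeps its tert-butyl group and one hydrogen and B7 keeps two hydrogens. No formal charge stands on the right. Two bonds form, H9-N2 and H7-C6. Two break, H9-N9 and B7-H7. C6-N2 drops to a single bond.

As drawn, from left to right, this step is a transfer of two hydrogens from an amine borane to an imine.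

The four bonds to watch are H9-N2, H7-C6, H9-N9 and B7-H7. A sceptic asks what they cost and how they move. Unless something else is named, barriers are counted from the complex of the two partners and given in electronic energy, in the gas phase, at B3LYP-D3(BJ)/def2-SVP. For every statement on how far a bond has come, the bond orders are of Wiberg's kind, in the IAO basis.

Take H9 and H7 in transit. What separates H9 from N2, and H7 from C6, on the climb? At 24% of the stretch of the path in which the bonds change, the electronic energy at B3LYP-D3(BJ)/def2-SVP in the gas phase is 13.2 kcal/mol above the complex of the two partners, with H9-N2 at 1.60 Å (bond order 0.17), H7-C6 at 1.83 Å (0.12), H9-N9 at 1.06 Å (0.73), B7-H7 at 1.24 Å (0.84).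

Where, along this stretch, does the transition state lie? The transition state lies at 46% of the stretch of the path in which the bonds change. How high does it stand? The calculation finds a barrier that comes to 18.2 kcal/mol in electronic energy above the complex of the two partners at B3LYP-D3(BJ)/def2-SVP in the gas phase. Beside it stands a barrier that comes to 22.9 kcal/mol in electronic energy above the complex of the two partners at ωB97M-V/def2-TZVP//B3LYP-D3(BJ)/def2-SVP in the gas phase.

How far have the four bonds come at that saddle? At the transition state the four forming and breaking bonds stand, on average, at 38% of their change in bond order; under 40% counts as early and over 60% as late, so it is early; the per cent of the stretch measures something else, the place on the way.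

A mean can hide a great deal. Do H9-N2 and H7-C6 change one after the other? Along the path H9-N2 and H7-C6 change together. Does the saddle catch one of that pair ahead of the other? H7-C6 and H9-N2 are about equally far along at the transition state. And H9, held between N9 and N2: has it let go of one further than it has reached the other? H9-N9 and H9-N2 are about equally far along at the transition state.

Check N9 and B7 once more: how much hold do they still have on H9 and H7 near the close of the stretch? At 97% of the stretch of the path in which the bonds change, the electronic energy at B3LYP-D3(BJ)/def2-SVP in the gas phase is 12.0 kcal/mol below the complex of the two partners, with H9-N2 at 1.01 Å (bond order 0.87), H7-C6 at 1.12 Å (0.87), H9-N9 at 1.98 Å (0.04), B7-H7 at 1.93 Å (0.07).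

The point at 97% of that stretch is not the path's end: its energy stands 9.3 kcal/mol above the minimum at the product end of the path. The calculation gives a reaction energy that comes to -21.3 kcal/mol in electronic energy between the minima at the two ends of the path at B3LYP-D3(BJ)/def2-SVP in the gas phase.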